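`c1ccc([C:8](=[O:3])[SiH3:1])cc1>>c1ccc([C:8][O:3][SiH3:1])cc1`

`c1coc([C:8](=[O:3])[SiH3:1])n1>>c1coc([C:8][O:3][SiH3:1])n1`

As drawn, from left to right, either reaction is a 1,2-shift of silicon from carbon to oxygen in an acylsilane.

The single change between the two structures is the ring on the carbonyl carbon C8: a benzene ring in the phenyl member, and in the oxazol-2-yl member a five-membered oxazole ring, joined to C8 through the ring carbon that stands between the ring nitrogen and the ring oxygen. Everything else is drawn alike. Each starting molecule has C8 double-bonded to O3 and singly bonded to the ring and to the silicon Si1, which carries three hydrogens. In both reactions Si1-O3 forms, Si1-C8 breaks and C8-O3 drops to a single bond. The changed group sits directly on C8, an atom that gives up a bond, and it stays attached there. Each product is a carbene: C8 has two bonds, one to O3 and one to the ring, and O3 carries the silyl group.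

The energies at both levels rest on the geometries optimised at B3LYP-D3(BJ)/def2-SVP; the numbers compared are electronic energies in the gas phase; at 1.0 kcal/mol or less a gap counts as too close to call; a barrier means, for both members, the height above the reactant at its lowest located minimum.

The phenyl member's barrier stands at 35.0 kcal/mol and the oxazol-2-yl member's at 39.4 kcal/mol at B3LYP-D3(BJ)/def2-SVP: the two lie 4.4 kcal/mol apart, and the phenyl member has the lower barrier.

At ωB97M-V/def2-TZVP, the phenyl member has a barrier of 28.3 kcal/mol and the oxazol-2-yl member one of 33.5 kcal/mol; the phenyl member's is the lower by 5.2 kcal/mol.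

The phenyl member's barrier moves by -6.7 kcal/mol from B3LYP-D3(BJ)/def2-SVP to ωB97M-V/def2-TZVP, the oxazol-2-yl member's by -5.9 kcal/mol; with its sign, as the oxazol-2-yl member's barrier less the phenyl member's, the gap reads +4.4 kcal/mol and then +5.2 kcal/mol: a move of 0.8 kcal/mol.

Over 98 counted pairs, made of 80 reactions of this class, by size, the median move is 6.8 kcal/mol for a barrier and 0.5 kcal/mol for a gap, and eight gaps of ten move by 1.0 kcal/mol or less; the order that is called at B3LYP-D3(BJ)/def2-SVP, in 60 pairs, stands at ωB97M-V/def2-TZVP in 54, is turned round in none and is too close to call in 6; this pair is one of those counted.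

When a further pair of the class is taken up, the gap at ωB97M-V/def2-TZVP is estimated as the gap at B3LYP-D3(BJ)/def2-SVP, plus or minus 1.0 kcal/mol in eight cases of ten; against a gap's 0.5 kcal/mol, a barrier's own median move is 6.8 kcal/mol: twice as much or more; how true either level is lies outside these numbers.

For this pair the gap's move is 0.8 kcal/mol: within the 1.0 kcal/mol of eight in ten; the order of the two holds, with the phenyl member the lower at B3LYP-D3(BJ)/def2-SVP as at ωB97M-V/def2-TZVP.

How often such an estimate holds was counted on some computed cases of the class; for further cases it may hold less often.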